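Read as drawn, the acetyl member is `C/[N+:3]([CH2-:2])=[CH:5]/[C:1](C)=O.C[CH:8]=[CH2:6]>>C[N:3]1[CH2:2][CH2:6][C@H:8](C)[C@H:5]1[C:1](C)=O`. In the ylide, C5 carries an acetyl group through its carbonyl carbon C1, C2 is a bare methylene end, and N3 between them bears a methyl group. In propene, C8 bears a methyl group and C6 is the methylene end. Two bonds form, C5-C8 and C2-C6, and a five-membered ring closes. The second member, `[CH2-:2]/[N+:3](C)=[CH:5]\C`, meets the same alkene and has a methyl group on C5 in place of the acetyl group. The one change in this pair thus sits on an atom that gains a bond.

The forecaster reasoned that the carbonyl would stabilise the ylide and slow its attack on a plain alkene. It argued that the acetyl group would also open a second, inverse-sense interaction with propene. The forecaster expected the acetyl group to stand less in the way at C8 than a methyl group would. It reasoned that the stabilised ylide would pay less distortion energy on approach. The forecaster concluded that these effects would offset the lost nucleophilicity. It expected the acetyl member to have the lower barrier, by a gap that it also guessed in figures.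

The level is ωB97M-V/def2-TZVP//B3LYP-D3(BJ)/def2-SVP in the gas phase, the energies are given in electronic energy and a barrier is counted from the separated molecules, unless something else is named. On the direction of the effect, the blind forecast that the acetyl member would have the lower barrier does not hold: the barrier in electronic energy above the separated molecules at ωB97M-V/def2-TZVP//B3LYP-D3(BJ)/def2-SVP in the gas phase for the acetyl member, 6.7 kcal/mol, is higher than that for the methyl member, 2.9 kcal/mol. The blind forecast of 2.0 kcal/mol for the gap by which the acetyl member would lie below the other, both barriers taken in electronic energy above the separated molecules at ωB97M-V/def2-TZVP//B3LYP-D3(BJ)/def2-SVP in the gas phase, came out 5.8 kcal/mol too large. In the calculation, the barrier in electronic energy above the separated molecules at ωB97M-V/def2-TZVP//B3LYP-D3(BJ)/def2-SVP in the gas phase of the methyl member lies 3.8 kcal/mol below that of the acetyl member.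

Each member's transition state can now be taken bond by bond. By bond order is meant the Wiberg bond order in the IAO basis, at B3LYP-D3(BJ)/def2-SVP. The transition state is early in both members. The acetyl group stands on C5, and the next bond to ask about is C5-C8. The two members are about the same in the mean share of their change in bond order that the two forming bonds have made and the share of its change in bond order that C5-C8 has made, all at the transition state. C2 lies across N3 from C5, and the bond it forms is C2-C6. The share of its change in bond order that C2-C6 has made at the transition state of the methyl member, 26%, is smaller than that at the transition state of the acetyl member, 37%. Within the methyl member, at the transition state of the methyl member, C2-C6 and C5-C8 are about equally far along. The evenness of the two forming bonds is given by the synchronicity, and the synchronicity at the transition state of the methyl member, 0.99, is larger than that at the transition state of the acetyl member, 0.77. The step ends at the two products, `CC(=O)[C@@H]1[C@@H](C)CCN1C` and `C[C@@H]1[C@@H](C)CCN1C`, and the reaction energy in electronic energy between the separate, relaxed molecules of the two sides at ωB97M-V/def2-TZVP//B3LYP-D3(BJ)/def2-SVP in the gas phase for the methyl member, -71.4 kcal/mol, is lower than that for the acetyl member, -57.3 kcal/mol.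

Does the barrier go along with the share of its change in bond order that C2-C6 has made?

In this pair the lower barrier in electronic energy above the separated molecules at ωB97M-V/def2-TZVP//B3LYP-D3(BJ)/def2-SVP in the gas phase goes with the smaller share of its change in bond order that C2-C6 has made at the transition state.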